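`C/[CH:5]=[N+:8](/C)[O-:4].C/[CH:9]=[N:6]/C`

Notes to self, barrier bookkeeping. A methyl group sits on each of C5, N8, C9 and N6 in `C/[CH:5]=[N+:8](/C)[O-:4].C/[CH:9]=[N:6]/C>>C[C@@H:5]1[N:8](C)[O:4][C@@H:9](C)[N:6]1C`. C5 and C9 each carry one hydrogen as well. O4 is bonded to N8 and holds the formal negative charge, and the formal positive charge is on N8. Reading across the arrow, C5-N6 and O4-C9 are the two bonds that form. C5-N8 drops to a single bond, and N6-C9 drops to a single bond. The drawn product holds a five-membered ring of C5, N8, O4, C9 and N6, with all four methyl groups still in place.

As drawn, from left to right, this step is a 1,3-dipolar cycloaddition of a nitrone to an imine.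

The transition state in these notes is endo: the methyl group on C9 points to the side of N8. What I need to pin down: how high is the barrier at this one saddle point, from which zero is it counted, and how far does the number move between levels?

Energies are given in electronic energy at ωB97M-V/def2-TZVP//B3LYP-D3(BJ)/def2-SVP in the gas phase, unless something else is named, and a barrier is counted from the separated molecules. Under that convention the step has a barrier of 21.5 kcal/mol in electronic energy above the separated molecules at ωB97M-V/def2-TZVP//B3LYP-D3(BJ)/def2-SVP in the gas phase. The two partners also form a complex, a minimum at the reactant end of the path, and that minimum is a starting point of its own. Counted from there, the calculation gives a barrier of 27.7 kcal/mol in electronic energy above the complex of the two partners at ωB97M-V/def2-TZVP//B3LYP-D3(BJ)/def2-SVP in the gas phase. That makes two zeros for the same saddle point. How far apart do they lie? Counted from the complex of the two partners the barrier in electronic energy at B3LYP-D3(BJ)/def2-SVP in the gas phase is 8.9 kcal/mol higher than counted from the separated molecules. Keep basis-set superposition in mind: with a double-zeta basis, partners that sit close use each other's basis functions, so the complex and the saddle point both come out a few kcal/mol too low relative to the separated molecules.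

Now the other question, with the geometries held fixed and only the energy method changed. What does each level give? On the geometries optimised at B3LYP-D3(BJ)/def2-SVP, the saddle point's and those of the minima on both sides, the barrier in electronic energy above the separated molecules in the gas phase comes to 17.1 kcal/mol at B3LYP-D3(BJ)/def2-SVP, 22.0 kcal/mol at M06-2X/def2-TZVP, 16.2 kcal/mol at PBE0-D3(BJ)/def2-SVP, 24.3 kcal/mol at ωB97X-D/def2-TZVP and 21.5 kcal/mol at ωB97M-V/def2-TZVP. I want each shift against the geometry's own level written out for later. Set against B3LYP-D3(BJ)/def2-SVP, M06-2X/def2-TZVP//B3LYP-D3(BJ)/def2-SVP raises the barrier, counted from the separated molecules, by 4.9 kcal/mol, both in electronic energy in the gas phase. Next, set against B3LYP-D3(BJ)/def2-SVP, ωB97X-D/def2-TZVP//B3LYP-D3(BJ)/def2-SVP raises the barrier, counted from the separated molecules, by 7.2 kcal/mol, both in electronic energy in the gas phase. And set against B3LYP-D3(BJ)/def2-SVP, PBE0-D3(BJ)/def2-SVP//B3LYP-D3(BJ)/def2-SVP moves the barrier, counted from the separated molecules, by 0.9 kcal/mol, which counts as about the same, both in electronic energy in the gas phase.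

Last question: where does the step lead? The step has a reaction energy in electronic energy between the minima at the two ends of the path at B3LYP-D3(BJ)/def2-SVP in the gas phase that comes to -11.3 kcal/mol. It also has a reaction energy in electronic energy between the minima at the two ends of the path at ωB97M-V/def2-TZVP//B3LYP-D3(BJ)/def2-SVP in the gas phase that comes to -16.7 kcal/mol.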